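`C[Si](C)(C)[N:2]=[N+:7]=[N-:1].[CH2:9]=[CH2:3]`

Two bonds have to be made in this case, N2-C9 and N1-C3, and as drawn none has to be broken outright. The partners are the silyl azide `C[Si](C)(C)[N:2]=[N+:7]=[N-:1]` and ethene `[CH2:9]=[CH2:3]`. In the azide, N2 carries the trimethylsilyl group, N7 is the central nitrogen with the formal positive charge, and N1 is the terminal nitrogen with the formal negative charge. The product `C[Si](C)(C)[N:2]1[N:7]=[N:1][CH2:3][CH2:9]1` is a five-membered ring in which N2 is joined to C9 and N1 to C3. In the drawn structures N2-N7 drops to a single bond and C9-C3 drops to a single bond, while N7 and N1 remain doubly bonded and both formal charges are gone. At the saddle point the reacting atoms N2, N7, N1, C3 and C9 form a ring of five atoms.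

The structures leave several matters open. Do the two new bonds change together or one after the other? Where on the path does the transition state lie? How high is the barrier, and where do the atoms stand near the product end?

A note on conventions is needed for what comes next: the charges are IAO charges and the bond orders are of Wiberg's kind, in the IAO basis. For the energies, energies are given in electronic energy at B3LYP-D3(BJ)/def2-SVP in the gas phase, unless something else is named, and a barrier is counted from the complex of the two partners.

The question of sequence is treated at the outset, being the one on which any mechanistic description of this ring closure depends. In the calculation, along the path N1-C3 and N2-C9 change together. What is shown here is the course of the two bonds along one computed path; nothing beyond that is claimed.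

The place to look next is the top of the profile, where the two ends of the azide face the two methylene carbons across the closing ring. The quantities of interest are the two nitrogen-carbon distances and their bond orders. Close to the summit, at 49% of the stretch of the path in which the bonds change the electronic energy at B3LYP-D3(BJ)/def2-SVP in the gas phase is 21.1 kcal/mol above the complex of the two partners, with N2-C9 at 2.09 Å (bond order 0.39), N1-C3 at 2.10 Å (0.41). As to the location of the saddle point itself, the transition state lies at 48% of the stretch of the path in which the bonds change.

The height of the summit is then the matter to settle. The optimised path has a 21.1 kcal/mol barrier in electronic energy above the complex of the two partners at B3LYP-D3(BJ)/def2-SVP in the gas phase. Single-point energies on the same geometries yield a 24.8 kcal/mol barrier in electronic energy above the complex of the two partners at ωB97M-V/def2-TZVP//B3LYP-D3(BJ)/def2-SVP in the gas phase. The two values are set side by side as computed, and this discussion does not choose between them.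

Beyond the summit, the same two distances and bond orders are worth reading again near the product end, where the ring of the product is taking its final form. There, at 96% of the stretch of the path in which the bonds change the electronic energy at B3LYP-D3(BJ)/def2-SVP in the gas phase is 8.0 kcal/mol below the complex of the two partners, with N2-C9 at 1.61 Å (bond order 0.90), N1-C3 at 1.60 Å (0.93).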